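Which bonds have to be made and broken in `COC(OC)[CH:6]=[O+:7][BH3-:1]>>COC(OC)[CH2:6][O:7][BH2:1]`?

The step drawn here, read from left to right, is a hydride shift from boron to carbon in the Lewis adduct of a borane and a carbonyl compound.

H1-C6 has to be made, and B1-H1 has to be broken. On the left stands one molecule, `[BH3-:1][O+:7]=[CH:6]C(OC)OC`, in which dimethoxyacetaldehyde is bound through its carbonyl oxygen O7 to the borane boron B1. B1 carries H1 and two other hydrogens, and it bears a formal negative charge. O7 bears a formal positive charge and is joined to C6 by a double bond. C6 carries one hydrogen and a carbon with two methoxy groups. On the right stands one molecule again, `[BH2:1][O:7][CH2:6]C(OC)OC`, an alkoxyborane with no formal charges. The former H1 is bonded to C6 on this side, and C6 is a methylene carbon. C6-O7 drops to a single bond. B1 has three neighbours on the right, where it had four on the left, and both of its remaining hydrogens are ones it carried from the start.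

The class is one in which one molecule becomes another; both reaction energies are differences between the reactant and the product, each at its lowest located minimum, product side less reactant side; geometries, harmonic frequencies and energies are all computed at B3LYP-D3(BJ)/def2-SVP in the gas phase.

In electronic energy the reaction energy is -42.6 kcal/mol, with zero-point energy -39.7 kcal/mol: this step's correction comes to +2.9 kcal/mol.

Zero-point energy is what vibrations hold even at absolute zero; no molecule is gained or lost here, so the correction reflects stiffer or softer vibrations, not more or fewer of them.

Over all 14,077 computed steps in which one molecule becomes another, whatever their class, none larger than 26 non-hydrogen atoms, the corrections centre on a median of 0.0 kcal/mol, with four in five between -0.9 kcal/mol and +1.8 kcal/mol; a step of an unknown class can go by its electronic reaction energy alone, give or take 1.8 kcal/mol.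

In this class by itself 253 steps are counted: a median correction of +2.6 kcal/mol, with four in five from +2.1 kcal/mol to +2.8 kcal/mol; this step lies over that range.

For a further step of the class: add 2.6 kcal/mol to its electronic reaction energy to obtain the one with zero-point energy; margin 0.5 kcal/mol, that range's farthest reach from its median; neither margin says how accurate a reaction energy is at this level: each measures the spread of the correction.

On this step the coarser rule adds nothing: -42.6 kcal/mol against -39.7 kcal/mol computed, 2.9 kcal/mol apart, outside the coarser rule's margin of 1.8 kcal/mol.

With the class's median instead, -42.6 kcal/mol plus 2.6 kcal/mol makes -40.0 kcal/mol, 0.3 kcal/mol away from the computed -39.7 kcal/mol, inside the class's margin of 0.5 kcal/mol; on this step the class's rule is the closer of the two; since the class's margin is the longer side of the class's range, a step beyond the end nearer the median can still lie inside that margin.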